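Which bonds have to be made and broken between the labelled atoms in `CC(C)C[C@@:5]1([N:1](C)C)[N:9]=[N:8]1>>CC(C)C[C:5][N:1](C)C.[N:9]#[N:8]`?

The step drawn here, read from left to right, is a loss of dinitrogen from a diazirine to a carbene.

Start with the bonds: C5-N9 and C5-N8 break, and the drawing holds no bond that forms. The reactant is a three-membered ring of C5, N8 and N9, with a double bond between the two nitrogen atoms. C5 is the one carbon of that ring, and it has two further bonds pointing to substituents. One goes to N1, a nitrogen atom that carries two methyl groups, which makes the substituent a dimethylamino group. The other goes to the methylene carbon of an isobutyl group. Two separate molecules stand on the right of the arrow. In the first, N9-N8 rises to a triple bond, and this pair of atoms is now dinitrogen, with no bond left to carbon. In the second, C5 bears just two substituents, N1 and the methylene carbon, and it is the carbene carbon.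

In this class one molecule passes through the saddle point; level, geometries and harmonic frequencies: B3LYP-D3(BJ)/def2-SVP, gas phase; both barriers count from the reactant at its lowest located minimum. No vibration is ever at rest; what all of them keep at absolute zero is the zero-point energy, and its change enters the barrier. This step's barrier: 17.0 kcal/mol in electronic energy, 15.3 kcal/mol with zero-point energy; the correction is -1.7 kcal/mol. In the 57 steps counted for this class the median correction is -2.1 kcal/mol, four in five from -2.4 kcal/mol to -1.7 kcal/mol; this step's correction lies at the upper end of that range. For a further step of the class: its electronic barrier less 2.1 kcal/mol, margin 0.4 kcal/mol: enough in at least four of five counted steps. Checked on this step itself: 14.9 kcal/mol from the rule, 15.3 kcal/mol from the calculation, a distance of 0.4 kcal/mol, inside the margin.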